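Which bonds have to be made and which broken in `C[C:6]#[N+:9][O-:2].C[C:8](c1ncco1)=[O:3]>>C[C:6]1=[N:9][O:2][C@@:8](C)(c2ncco2)[O:3]1`?

As drawn, from left to right, this step is a 1,3-dipolar cycloaddition of a nitrile oxide to a carbonyl group.

Two bonds form: C6-O3 joins the carbon of the dipole to the carbonyl oxygen, and O2-C8 joins the oxygen of the dipole to the carbonyl carbon. No pair of bonded atoms comes apart in the drawing; what the old links show is a change of bond order. O3-C8 is the carbonyl double bond, and it drops to a single bond. C6-N9 is a triple bond on the left side and a double bond on the right side. The molecule `C[C:6]#[N+:9][O-:2]` is acetonitrile oxide: a methyl group stands on C6, N9 carries a formal positive charge and O2 a formal negative charge. Its partner `C[C:8](=[O:3])c1ncco1` is a ketone whose carbonyl carbon C8 bears a methyl group and an oxazole ring, attached through the ring carbon that lies between the ring oxygen and the ring nitrogen. The product `C[C:6]1=[N:9][O:2][C@@:8](C)(c2ncco2)[O:3]1` has a new five-membered ring, running C6, N9, O2, C8, O3, and carries no formal charges. In it, C8 has four different substituents: O2, O3, the methyl group and the oxazole ring, and the drawing gives this centre one configuration.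

The comparison is of electronic energies in the gas phase; the two levels differ in how the energy is computed, not in the structures: the geometries are those of B3LYP-D3(BJ)/def2-SVP; a reaction energy is the difference between the separate, relaxed molecules of the two sides. The reaction energy of this step is -35.2 kcal/mol at M06-2X/def2-TZVP, -38.2 kcal/mol at ωB97M-V/def2-TZVP, a shift of -3.0 kcal/mol. Within the class, over 73 counted steps, shifts run from -2.7 kcal/mol to -1.2 kcal/mol in eight cases of ten, with a median of -2.1 kcal/mol; this step, one of those counted, lies under that span. For a further step in this class, take 2.1 kcal/mol off the value at M06-2X/def2-TZVP, and the result estimates that step's reaction energy at ωB97M-V/def2-TZVP, usually to within 0.9 kcal/mol (how far that span reaches from its median); such a margin covers the move from one level to the other and says nothing of the error left at the second. This step by the rule: -35.2 kcal/mol less 2.1 kcal/mol comes to -37.3 kcal/mol, against -38.2 kcal/mol at ωB97M-V/def2-TZVP; the difference, 0.9 kcal/mol, is inside the margin; a step beyond the span's end nearer the median can still lie inside the margin, which is the span's longer side.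

How often such an estimate holds was counted on some computed cases of the class; for further cases it may hold less often.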